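`CO[C:3](C)=[C:7]=O.C1CC1[CH:6]=[O:9]`

Two bonds have to be made here: C3-C6 forms and C7-O9 forms. In the same step, C3-C7 drops to a single bond and C6-O9 drops to a single bond. These atoms belong to two molecules. The ketene `CO[C:3](C)=[C:7]=O` has a chain of cumulated double bonds that runs through C3 and C7 to an unlabelled terminal oxygen. Its end carbon C3 bears two groups, a methoxy group and a methyl group, and no hydrogen. C7, the middle atom of the chain, is bonded only to C3 and to that terminal oxygen. The aldehyde `C1CC1[CH:6]=[O:9]` has C6 as its carbonyl carbon and O9 as its carbonyl oxygen. C6 also bears one hydrogen and a cyclopropyl group. The cyclopropyl group is a ring of three carbon atoms.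

The two molecules join to give `CO[C@@:3]1(C)[C:7](=O)[O:9][C@@H:6]1C1CC1`, a cyclic ester. The new ring of this product has four members. Going round it, the atoms are C3, C7, O9 and C6, and C6 is bonded back to C3. O9 is the ring oxygen, bonded to C7 and C6. C7 is the ester carbonyl carbon, and the terminal oxygen of the ketene remains on it as the carbonyl oxygen. The methoxy group and the methyl group both stay on C3, which now has four neighbours other than hydrogen. The cyclopropyl group and the hydrogen stay on C6, next to O9 in the ring. The three-membered ring remains intact in the product. C3 and C6 are both stereocentres in the drawn product, and the drawing fixes one configuration at each.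

This reaction's class has a card, which rests on 32 reactions of our own computing; each is, as drawn, a [2+2] cycloaddition of a ketene with a carbonyl compound to a beta-lactone, and has a path that joins its two ends; all of them pair a disubstituted ketene with an aliphatic aldehyde, and vary in the second group, beside methyl, on the ketene's end carbon and in the group on the aldehyde's carbonyl carbon. Energies are electronic energies at ωB97M-V/def2-TZVP//B3LYP-D3(BJ)/def2-SVP in the gas phase; a barrier counts from the separated molecules. The card's barriers have a median of 22.8 kcal/mol; eight of ten lie between 16.3 kcal/mol and 26.7 kcal/mol. As an estimate for a member left out, the median of the others has a mean absolute error of 3.5 kcal/mol; for 25% of the members it lies within two kcal/mol. Left out in its turn, this reaction is given 22.9 kcal/mol. Computed for this reaction itself, the barrier is 22.1 kcal/mol. This barrier lies inside the span in which eight of ten of the card's barriers lie. The estimate is 0.8 kcal/mol too high; this miss is smaller than the card's mean error, 3.5 kcal/mol. At the saddle point, C3-C6: between 2.13 Å and 2.56 Å in eight of ten of the card's reactions, 2.35 Å by the card's estimate, 2.46 Å in the calculation; C7-O9: between 1.66 Å and 2.14 Å in eight of ten of the card's reactions, 1.85 Å by the card's estimate, 1.65 Å in the calculation. As judged by how far its bonds have changed, the saddle point is early.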